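`C[Si](C)(C)[C:4](=[CH2:2])/[C:8](Cl)=[CH:9]\[CH3:6]`

As drawn, a trimethylsilyl group sits on C4 and a chlorine atom on the neighbouring carbon C8, and these are the two substituents on the inner part of the five-carbon chain of the reactant `[CH2:2]=[C:4](/[C:8](Cl)=[CH:9]\[CH3:6])[Si](C)(C)C`. The chain runs C2, C4, C8, C9, C6. C2 is a terminal methylene carbon with no group on it, joined to C4 by a double bond. C9 carries one hydrogen and is joined to C8 by a double bond. C6 is the methyl carbon on C9, and one of its three hydrogens is H6. Across the double bond between C8 and C9, the drawing places C4 and C6 on the same side, with the chlorine atom opposite C6. With labels on the atoms, the reactant reads `C[Si](C)(C)[C:4](=[CH2:2])/[C:8](Cl)=[CH:9]\[CH3:6]`.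

The reaction is a single drawn step, `C[Si](C)(C)[C:4](=[CH2:2])/[C:8](Cl)=[CH:9]\[CH3:6]>>C[Si](C)(C)/[C:4]([CH3:2])=[C:8](\Cl)[CH:9]=[CH2:6]`. In this step the H6-C6 bond breaks and the H6-C2 bond forms, which carries H6 from the methyl end of the chain to the methylene end. C6-C9 rises to a double bond and C8-C4 rises to a double bond; C9-C8 drops to a single bond and C4-C2 drops to a single bond.

The product is `[CH2:6]=[CH:9]/[C:8](Cl)=[C:4](\[CH3:2])[Si](C)(C)C`. Each substituent stays on its carbon: the trimethylsilyl group is still on C4, and the chlorine atom is still on C8. C4 now also bears a methyl group, made from C2, and C8 also bears a vinyl group, made from C9 and C6. As drawn, the trimethylsilyl group and the chlorine atom stand on the same side of the double bond between C4 and C8, and the methyl and vinyl groups stand together on the other side.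

This reaction's class has a card, which rests on 49 reactions of our own computing; each is, as drawn, a [1,5]-sigmatropic hydrogen shift, and has a path that joins its two ends; all of them are computed here along the path that forms the new stereogenic double bond in the (Z) form, and start from an open-chain cis-diene or an open-chain heptatriene with a group at position 2, 3 or 4. Energies are electronic energies at ωB97M-V/def2-TZVP//B3LYP-D3(BJ)/def2-SVP in the gas phase; a barrier counts from the minimum at the reactant end of the path. The card's median barrier is 37.9 kcal/mol, and eight of ten of its barriers lie between 37.1 kcal/mol and 38.8 kcal/mol. The card's test on itself: each member is left out in turn and given the median of the others; the mean absolute error is 0.6 kcal/mol, and 94% of the estimates lie within two kcal/mol. This reaction's own estimate, made without it, is 37.9 kcal/mol. The barrier from the calculation itself is 38.3 kcal/mol. That lies inside the span of the card's middle eight tenths. The estimate came out 0.4 kcal/mol too low, a miss about as large as the card's mean error of 0.6 kcal/mol. At the saddle point, for H6-C2 the card's middle eight tenths run from 1.43 Å to 1.47 Å, the card's estimate is 1.46 Å, the calculated length 1.42 Å; for H6-C6 the card's middle eight tenths run from 1.42 Å to 1.45 Å, the card's estimate is 1.43 Å, the calculated length 1.43 Å. As judged by how far its bonds have changed, the saddle point is central.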